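`CCO[C:2](=[CH2:7])[CH2:4][S:3][C:6]#[N:8]>>CCO[C:2]([CH2:7][N:8]=[C:6]=[S:3])=[CH2:4]`

`O=C[C:2](=[CH2:7])[CH2:4][S:3][C:6]#[N:8]>>O=C[C:2]([CH2:7][N:8]=[C:6]=[S:3])=[CH2:4]`

The two reactions shown share their class: either one, taken from left to right as drawn, is a [3,3]-sigmatropic rearrangement of an allylic cyanate or thiocyanate to an isocyanate or isothiocyanate.

The single change between the two structures is the group on C2: an ethoxy group in the ethoxy member, a formyl group in the formyl member. The left-hand side of each reaction is an allylic thiocyanate, with S3 on C4 and the cyano carbon C6 on S3. The right-hand side is an allylic isothiocyanate, with N8 on C7. In both reactions the new bond N8-C7 forms and S3-C4 is lost. C2-C7 drops to a single bond, C4-C2 rises to a double bond and C6-S3 rises to a double bond, while N8-C6 is triple on the left-hand side and double on the right-hand side. The changed group stands on C2 on both sides, bonded through its oxygen in the ethoxy member and through its carbonyl carbon in the formyl member. C2 is itself an atom whose bonds change, and it lies next to C4 and C7.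

A difference of 1.0 kcal/mol or less is too close to call; above that, the lower reaction energy is the more negative or less positive one; the reaction energies compared are electronic ones, for the gas phase; structures are not part of the comparison: reactants and products are those optimised at B3LYP-D3(BJ)/def2-SVP for both levels; one definition serves both members: right-hand side less left-hand side, taken between the reactant and the product, each at its lowest located minimum.

The reaction energies at M06-2X/def2-TZVP are -6.7 kcal/mol (the ethoxy member) and -3.5 kcal/mol (the formyl member), so that the ethoxy member lies 3.2 kcal/mol lower.

Taken at ωB97M-V/def2-TZVP, the reaction energy is -5.1 kcal/mol in the ethoxy member's case and -1.9 kcal/mol in the formyl member's; the difference comes to 3.2 kcal/mol, and the lower value belongs to the ethoxy member.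

The difference, the formyl member's reaction energy less the ethoxy member's, is what a formal exchange would cost or give: the formyl member's reaction forwards together with the ethoxy member's backwards.

The shifts from M06-2X/def2-TZVP to ωB97M-V/def2-TZVP are +1.6 kcal/mol (the ethoxy member) and +1.6 kcal/mol (the formyl member): the difference stays at +3.2 kcal/mol, the same to the tenth.

Within the class (206 counted pairs from 148 reactions), this change of level shifts a reaction energy by 1.7 kcal/mol and the difference within a pair by 0.4 kcal/mol, median sizes; in eight pairs out of ten the difference changes by at most 0.7 kcal/mol; ranking is possible at M06-2X/def2-TZVP for 148 pairs: at ωB97M-V/def2-TZVP the ranking comes out the same in 142, opposite in none, too close to call in 6; this pair is part of that count.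

If the pair is a new one of this class, no correction is applied: the difference at M06-2X/def2-TZVP is taken over at ωB97M-V/def2-TZVP, and eight times out of ten that misses by 0.7 kcal/mol or less; of the 148 ranked pairs the ranking survives in 142; single reaction energies are shifted at least twice as much, 1.7 kcal/mol against 0.4 kcal/mol in the median; the 0.7 kcal/mol reflects how the differences scatter, not how accurate either level is.

The rule holds exactly here: the difference is the same to the tenth at both settings; and the ethoxy member keeps the lower reaction energy from M06-2X/def2-TZVP to ωB97M-V/def2-TZVP.

How often such an estimate holds was counted on some computed cases of the class; for further cases it may hold less often.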